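Question: for the endo cycloaddition of `CC[c:7]1[cH:4][cH:3][cH:1]o1` with `C=C[CH:2]=[O:9]` to give `C=C[C@@H]1O[C@]2(CC)C=C[C@H]1O2`, what does "the barrier" amount to, and how does the figure depend on how it is quoted?

Start from the drawn structures. C7 of the five-membered ring carries an ethyl group and is bonded to the ring oxygen. C1 on the other side of that oxygen carries only hydrogen. In the aldehyde, C2 bears a vinyl group and is doubly bonded to O9. The bonds C1-C2 and C7-O9 are the new bonds. C3-C4 rises to a double bond, and C1-C3, C4-C7 and C2-O9 drop to single bonds. The reacting atoms form a ring of six atoms at the saddle point.

The forecaster reasoned that the ring would have to give up its cyclic stabilisation on reacting. It reasoned that a carbon-oxygen double bond without a catalyst should react less readily than a carbon-carbon one, so the climb was expected to exceed that of an all-carbon case. For the reaction energy, the forecaster argued that trading two pi bonds for two sigma bonds should pay, and it thought that the bridged skeleton would take back part of that, so a release of energy was expected.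

The convention comes next: the level is ωB97M-V/def2-TZVP//B3LYP-D3(BJ)/def2-SVP in the gas phase and the energies are given in electronic energy, unless something else is named; a barrier is counted from the separated molecules. The saddle point then stands at a barrier in electronic energy above the separated molecules at ωB97M-V/def2-TZVP//B3LYP-D3(BJ)/def2-SVP in the gas phase that comes to 23.2 kcal/mol. On that height, the blind forecast of 27.0 kcal/mol for the barrier in electronic energy above the separated molecules at ωB97M-V/def2-TZVP//B3LYP-D3(BJ)/def2-SVP in the gas phase came out 3.8 kcal/mol too high. Across the step as a whole the two sides differ by a reaction energy in electronic energy between the separate, relaxed molecules of the two sides at ωB97M-V/def2-TZVP//B3LYP-D3(BJ)/def2-SVP in the gas phase that comes to 2.0 kcal/mol. The blind forecast of -9.0 kcal/mol for the reaction energy in electronic energy between the separate, relaxed molecules of the two sides at ωB97M-V/def2-TZVP//B3LYP-D3(BJ)/def2-SVP in the gas phase came out 11.0 kcal/mol too low.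

Now the kind of energy. With vibrations at rest included, going from electronic energy to electronic energy with zero-point energy at B3LYP-D3(BJ)/def2-SVP in the gas phase raises the barrier, counted from the separated molecules, by 1.4 kcal/mol. The enthalpy of activation is the difference in heat content between the saddle point and the starting molecules, thermal energy of motion included. For this step, going from electronic energy to enthalpy at B3LYP-D3(BJ)/def2-SVP in the gas phase moves the barrier, counted from the separated molecules, by 0.6 kcal/mol, which counts as about the same. The next kind yields a barrier in free energy (harmonic, 1 atm) above the separated molecules at ωB97M-V/def2-TZVP//B3LYP-D3(BJ)/def2-SVP in the gas phase that comes to 37.7 kcal/mol. Treating the low modes differently leads to a barrier in free energy (low modes after Grimme, 1 atm) above the separated molecules at ωB97M-V/def2-TZVP//B3LYP-D3(BJ)/def2-SVP in the gas phase that comes to 38.0 kcal/mol. Changing the standard state as well leaves a barrier in free energy (low modes after Grimme, 1 M) above the separated molecules at ωB97M-V/def2-TZVP//B3LYP-D3(BJ)/def2-SVP in the gas phase that comes to 36.1 kcal/mol.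

Now the level of theory: with the saddle point and the minima on both sides kept as optimised at B3LYP-D3(BJ)/def2-SVP, the barrier in electronic energy above the separated molecules in the gas phase comes to 22.7 kcal/mol at B3LYP-D3(BJ)/def2-SVP, 18.5 kcal/mol at PBE0-D3(BJ)/def2-SVP, 20.7 kcal/mol at PBE0-D3(BJ)/def2-TZVP, 26.4 kcal/mol at ωB97X-D/def2-TZVP and 23.2 kcal/mol at ωB97M-V/def2-TZVP. Against the level of the geometry, going from B3LYP-D3(BJ)/def2-SVP to PBE0-D3(BJ)/def2-SVP//B3LYP-D3(BJ)/def2-SVP, in electronic energy in the gas phase, lowers the barrier, counted from the separated molecules, by 4.2 kcal/mol, and going from B3LYP-D3(BJ)/def2-SVP to ωB97X-D/def2-TZVP//B3LYP-D3(BJ)/def2-SVP, in electronic energy in the gas phase, raises the barrier, counted from the separated molecules, by 3.7 kcal/mol.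

The medium comes at the end. For acetonitrile, going from the gas phase to the SMD (solvation model based on density) continuum model of acetonitrile at B3LYP-D3(BJ)/def2-SVP, in electronic energy, moves the barrier, counted from the separated molecules, by 0.5 kcal/mol, which counts as about the same. For toluene, going from the gas phase to the SMD (solvation model based on density) continuum model of toluene at B3LYP-D3(BJ)/def2-SVP, in electronic energy, moves the barrier, counted from the separated molecules, by 0.6 kcal/mol, which counts as about the same.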